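What did the forecaster have to go on? Only the drawn structures, the list of bonds that change, and the method and medium. It saw no energy, no length and no bond order.

What do the structures show? The reactant is `C[N:3](C)[CH:8]([NH:4]/C=C\N)[CH3:5]`. C8 carries four things: the hydrogen H8, the methyl carbon C5, the dimethylamino nitrogen N3 and the secondary nitrogen N4. On the product side stand `C[N+:3](C)=[C-:8][NH:4]/C=C\N` and methane, `[CH4:5]`. Between the two pictures C8-H8 breaks, C8-C5 breaks and C5-H8 forms. The three reacting atoms make a ring of three at the transition state.

How did the forecaster argue toward a barrier? The forecaster reasoned that the two nitrogen lone pairs would support the carbon left with two substituents and a lone pair. It reasoned that this support should bring the cost below that of an alkane losing methane. The forecaster thought that a carbon-carbon bond and a carbon-hydrogen bond would both have to be paid for, and that the new bond to hydrogen would form in a tight triangle. A high barrier was therefore expected.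

What did it picture at the saddle point? The forecaster judged the step to be strongly uphill, so it expected a transition state like the products. The bond from C8 to the methyl carbon should then be largely gone, and the hydrogen should be stretched away from C8 toward C5.

What geometry does the calculation give? The saddle point shows lengths of 1.76 Å for C5-H8 and 1.13 Å for C8-H8 and 2.44 Å for C8-C5 at the transition state.

How far has each bond changed there? A word on terms: by bond order is meant the Wiberg bond order in the IAO basis, by charge the IAO charge, at B3LYP-D3(BJ)/def2-SVP on the data set's geometries. On the carbon-carbon bond: C8-C5 stands at 55% of its change in bond order at the transition state. On the two bonds to hydrogen: C8-H8 stands at 18% of its change in bond order, and C5-H8 stands at 17% of its change in bond order. On all three: on average the three forming and breaking bonds stand at 30% of their change in bond order. The calculation also gives a synchronicity of 0.58 at the transition state.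

What do the nitrogen bonds and the charges show? The calculation gives C8-N3 with a bond order of 1.22 at the transition state and C8-N4 with a bond order of 1.24. The methyl carbon bears a charge of -0.67 e on C5, beside a charge of 0.00 e on C8.

How high is the climb? On the convention: what follows is electronic energy at B3LYP-D3/TZVP in the gas phase wherever nothing else is named, with each barrier counted from the reactant as the data set optimised it on its own. The saddle point and the energies, at B3LYP-D3/TZVP, come from the RGD1 data set, which assigned the saddle point to this reaction with a trained classifier and reports no path followed from it at a DFT level; ours, on the data set's geometries, are the bond orders and charges, at B3LYP-D3(BJ)/def2-SVP. The calculation gives a barrier in electronic energy at B3LYP-D3/TZVP in the gas phase (above the reactant as the data set optimised it on its own) that comes to 67.0 kcal/mol. For the two sides it gives a reaction energy of 31.7 kcal/mol in electronic energy at B3LYP-D3/TZVP in the gas phase (between the molecules of the two sides, each as the data set optimised it on its own). For the way back it gives a reverse barrier of 35.4 kcal/mol in electronic energy at B3LYP-D3/TZVP in the gas phase (above the separate products, each as the data set optimised it on its own).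

What became of each item? On the barrier: the blind forecast of 75.0 kcal/mol for the barrier in electronic energy at B3LYP-D3/TZVP in the gas phase (above the reactant as the data set optimised it on its own) was 8.0 kcal/mol too high. On the carbon-hydrogen length: the blind forecast of 1.45 Å for C8-H8 at the transition state was 0.32 Å too long. On the carbon-carbon length: the forecast of 2.25 Å for C8-C5 was 0.19 Å too short. On the position of the saddle point: the blind forecast that the transition state would be late does not hold: the saddle point is early.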